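`COC(OC)C(C)(C)[c:8]1[n:7][s:6][c:4](=O)[o:2]1`

Both molecules carry the same five-membered ring of C8, N7, S6, C4 and O2, with a further oxygen double-bonded to C4. At C8 stands a quaternary carbon with two methyl groups, and its third substituent is the one change: a dimethoxymethyl group in `COC(OC)C(C)(C)c1nsc(=O)o1` and a propanoyl group in `CCC(=O)C(C)(C)c1nsc(=O)o1`. The reaction, drawn here for the dimethoxymethyl member, is `COC(OC)C(C)(C)[c:8]1[n:7][s:6][c:4](=O)[o:2]1>>COC(OC)C(C)(C)[C:8]#[N+:7][S-:6].O=[C:4]=[O:2]`. Two ring bonds break, C8-O2 and S6-C4. Carbon dioxide leaves with C4 and O2, while C8, N7 and S6 stay on the substituted chain, with C8 and N7 triply bonded in the drawn product. The varied group sits on the carbon next to C8, and its first atom lies two bonds from that reacting atom.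

From the structures the forecaster reasoned that an effect passing through the saturated quaternary carbon should be weak. It expected positive charge to develop near C8 as the ring opens. The forecaster argued that the ketone carbonyl of the propanoyl group would pull electrons away from that region and destabilize the transition state. The forecaster judged the two oxygens of the acetal group to be close to neutral in their pull. The forecaster thought that the ketone oxygen might find a stabilizing contact with the ring sulfur in the closed reactant. The forecaster concluded that the dimethoxymethyl member should have the lower barrier and that the distance from C8 would limit the gap.

The level is ωB97M-V/def2-TZVP//B3LYP-D3(BJ)/def2-SVP in the gas phase and the energies are given in electronic energy, unless something else is named; a barrier is counted from the reactant at its lowest located minimum. The blind forecast that the dimethoxymethyl member would have the lower barrier holds: the barrier in electronic energy above the reactant at its lowest located minimum at ωB97M-V/def2-TZVP//B3LYP-D3(BJ)/def2-SVP in the gas phase for the dimethoxymethyl member, 36.6 kcal/mol, is lower than that for the propanoyl member, 38.6 kcal/mol. Now the size of the difference. The blind forecast of 0.7 kcal/mol for the gap by which the dimethoxymethyl member would lie below the other, both barriers taken in electronic energy above the reactant at its lowest located minimum at ωB97M-V/def2-TZVP//B3LYP-D3(BJ)/def2-SVP in the gas phase, came out 1.3 kcal/mol too small, which counts as a hit. From the propanoyl group to the dimethoxymethyl group, the barrier in electronic energy above the reactant at its lowest located minimum at ωB97M-V/def2-TZVP//B3LYP-D3(BJ)/def2-SVP in the gas phase of the dimethoxymethyl member lies 2.0 kcal/mol below that of the propanoyl member.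

Each member's transition state comes next. By bond order is meant the Wiberg bond order in the IAO basis, by charge the IAO charge, at B3LYP-D3(BJ)/def2-SVP. One bond to ask about is C8-O2, on the atom next to the carbon that bears the varied group. The two members are about the same in the C8-O2 distance, the charge on C8, the charge on S6, the charge on C4 and the charge on O2, all at the transition state. Then S6-C4, the bond with neither end on C8. The optimised saddle points have 2.08 Å for C8-O2 and 2.14 Å for S6-C4 at the transition state of the dimethoxymethyl member and 2.07 Å for C8-O2 and 2.17 Å for S6-C4 at the transition state of the propanoyl member. How evenly do the two breaking bonds go in each member? C8-O2 is further along than S6-C4 at the transition state of the propanoyl member, and at the transition state of the dimethoxymethyl member, S6-C4 is less advanced than C8-O2. Where on the path do these structures stand? The transition state is late in both members. At the end of the path, the reaction energy in electronic energy between the separate, relaxed molecules of the two sides at ωB97M-V/def2-TZVP//B3LYP-D3(BJ)/def2-SVP in the gas phase for the propanoyl member, 22.1 kcal/mol, and that for the dimethoxymethyl member, 21.3 kcal/mol, are about the same. For the method that supplied the geometries, the barrier in electronic energy above the reactant at its lowest located minimum at B3LYP-D3(BJ)/def2-SVP in the gas phase for the propanoyl member, 31.9 kcal/mol, is higher than that for the dimethoxymethyl member, 30.0 kcal/mol.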